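`[H]/[N:2]=[CH:6]/[N:7](N)[C:9]#N`

Look at the drawing before anything else. N2 carries a hydrogen and a double bond to C6. C6 carries a hydrogen and is joined to N7. N7 bears an amino group and a cyano group, and C9 is the carbon of that cyano group. Here is the reaction as drawn: `[H]/[N:2]=[CH:6]/[N:7](N)[C:9]#N>>N#[C:9][NH:2]/[CH:6]=[N:7]/N`. What can you read off it? The cyano group leaves N7 and ends up on N2. So N2-C9 forms and N7-C9 breaks, N7-C6 rises to a double bond and C6-N2 drops to a single bond, and at the transition state the reacting atoms form a ring of four atoms.

Now, what would a forecaster say from these structures alone? The forecaster reasoned that the lone pair on N2 would attack C9. The amino group on N7 should push electron density onto N7 and ease the cleavage of N7-C9. The forecaster argued that the four-membered arrangement would cost energy, while the cyano group should lower that cost compared with an alkyl shift. It expected N2-C9 to begin forming before N7-C9 had loosened, since the attack of N2 should drive the step. The forecaster judged the two ends to be of similar stability, so it expected a central transition state with C9 bridging the two nitrogens. It expected a single concerted event without an intermediate, so the path should run in one stage.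

Now let us walk the path with the calculation. The level is B3LYP-D3(BJ)/def2-SVP in the gas phase and the energies are given in electronic energy, unless something else is named; a barrier is counted from the minimum at the reactant end of the path. By bond order is meant the Wiberg bond order in the IAO basis, by charge the IAO charge. Watch N2-C9 and N7-C9: in the calculation, at 3% of the stretch of the path in which the bonds change the electronic energy at B3LYP-D3(BJ)/def2-SVP in the gas phase is 15.4 kcal/mol above the minimum at the reactant end of the path, with N2-C9 at 2.18 Å (bond order 0.08), N7-C9 at 1.38 Å (1.07).

How high is the summit? The calculation gives a barrier of 43.8 kcal/mol in electronic energy above the minimum at the reactant end of the path at B3LYP-D3(BJ)/def2-SVP in the gas phase. Beside it stands a barrier of 44.2 kcal/mol in electronic energy above the minimum at the reactant end of the path at ωB97M-V/def2-TZVP//B3LYP-D3(BJ)/def2-SVP in the gas phase. On that height, the blind forecast of 35.0 kcal/mol for the barrier in electronic energy above the minimum at the reactant end of the path at B3LYP-D3(BJ)/def2-SVP in the gas phase was 8.8 kcal/mol too low.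

Where does the transition state lie? The transition state comes at 47% of the stretch of the path in which the bonds change. The blind forecast that the transition state would be central holds: judged by how far the bond changes have come, the transition state is central.

Return to N2-C9 and N7-C9 once more: at 50% of the stretch of the path in which the bonds change the electronic energy at B3LYP-D3(BJ)/def2-SVP in the gas phase is 43.6 kcal/mol above the minimum at the reactant end of the path, with N2-C9 at 1.55 Å (bond order 0.78), N7-C9 at 1.64 Å (0.62). The point at 50% of that stretch is not the path's end: its energy stands 46.1 kcal/mol above the minimum at the product end of the path. For the whole step the calculation has a -2.5 kcal/mol reaction energy in electronic energy between the minima at the two ends of the path at B3LYP-D3(BJ)/def2-SVP in the gas phase.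

And what of N2-C9 and N7-C9 along that stretch? N2-C9 reaches half of its change at 40% of the stretch of the path in which the bonds change, and N7-C9 reaches half of its change at 53% of that stretch. As for the sequence, the blind forecast that N2-C9 would change before N7-C9 along the path has the numbers leaning its way: they put N2-C9 ahead, though not by enough on every measure for a firm call. The forecast that the path would run in one stage holds: along the path the bonds change in one stage.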